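Let us start with what you can read off the structures. The reactant is `[H]/[O+:4]=[C-:9]/[CH:1](C)CO`. Look at C9: it is drawn with a negative formal charge, and its neighbour O4, which carries a hydrogen of its own, is drawn with a positive one and a double bond to C9. What sits on the other side of C9? That is C1, a carbon with four single bonds: one to C9, one to a methyl group, one to a hydroxymethyl group, and one to the hydrogen H1. So H1 stands one atom away from the carbon that has no hydrogen at all.

Now look at the product, `C/[C:1](CO)=[CH:9]/[OH:4]`. Where has H1 gone? It is on C9. Two bonds to hydrogen change as drawn: C1-H1 breaks and C9-H1 forms. The heavy atoms adjust around that. C1-C9 rises to a double bond, and C9-O4 drops to a single bond, which leaves O4 as a plain hydroxyl group with the formal charges gone. The methyl and hydroxymethyl groups stay on C1 and take no part in the bond changes.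

What does the saddle point look like? The hydrogen moves between two carbons that are themselves bonded, so the reacting atoms C1, H1 and C9 form a ring of three atoms at the saddle point.

Before any energy comes in, you need the convention: barriers are counted from the minimum at the reactant end of the path; unless something else is named they are given in electronic energy, in the gas phase, at B3LYP-D3(BJ)/def2-SVP. That level is also the one at which the saddle point and the two minima were optimised; every other level is a single point on those same geometries.

Here are the questions to keep open. How high is the climb for this hydrogen shift? How does the number move when the level changes while the geometries stay as they are?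

For the whole set, the calculation gives this answer: on the geometries optimised at B3LYP-D3(BJ)/def2-SVP, the saddle point's and those of the minima on both sides, the barrier in electronic energy above the minimum at the reactant end of the path in the gas phase comes to 17.0 kcal/mol at B3LYP-D3(BJ)/def2-SVP, 16.8 kcal/mol at B3LYP/def2-SVP, 17.3 kcal/mol at M06-2X/def2-TZVP and 17.9 kcal/mol at ωB97M-V/def2-TZVP.

Now take the changes one at a time, in the order of the names. Begin with the level that keeps the basis set of the geometry: in electronic energy in the gas phase, the change from B3LYP-D3(BJ)/def2-SVP to B3LYP/def2-SVP//B3LYP-D3(BJ)/def2-SVP moves the barrier, counted from the minimum at the reactant end of the path, by 0.2 kcal/mol, which counts as about the same. Next comes the step to another functional and basis set: in electronic energy in the gas phase, the change from B3LYP-D3(BJ)/def2-SVP to M06-2X/def2-TZVP//B3LYP-D3(BJ)/def2-SVP moves the barrier, counted from the minimum at the reactant end of the path, by 0.3 kcal/mol, which counts as about the same. And the remaining level? There, in electronic energy in the gas phase, the change from B3LYP-D3(BJ)/def2-SVP to ωB97M-V/def2-TZVP//B3LYP-D3(BJ)/def2-SVP moves the barrier, counted from the minimum at the reactant end of the path, by 0.9 kcal/mol, which counts as about the same.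

What about the other end of the path? At the geometry's own level the calculation gives a reaction energy of -44.1 kcal/mol in electronic energy between the minima at the two ends of the path at B3LYP-D3(BJ)/def2-SVP in the gas phase. For the last level in the row it gives a reaction energy of -40.7 kcal/mol in electronic energy between the minima at the two ends of the path at ωB97M-V/def2-TZVP//B3LYP-D3(BJ)/def2-SVP in the gas phase.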